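Take what lay before the forecaster in this case. The forecaster could see the structures, the bonds that change, the level, the medium and the question asked. It could see no number of the calculation. You can read the same drawing: `CC(=O)Oc1ccc[c:7](-[c:5]2[n:9][o:1][c:2](=O)[o:3]2)c1>>CC(=O)Oc1ccc[c:7]([N:9]=[C:5]=[O:3])c1.O=[C:2]=[O:1]`. The step drawn here, read from left to right, is a loss of carbon dioxide from a dioxazolone to an isocyanate (the Lossen type).

Read the left side with me. The reactant carries a five-membered ring on an arene, and an acetoxy group stands on that arene on both sides of the arrow. Going round the ring you meet C5, N9, O1, C2 and O3, and C5 is joined to the arene through C7. What must change? N9-O1 breaks, C2-O3 breaks and C7-C5 breaks, while C7-N9 forms. C5-O3 and O1-C2 each rise to a double bond. On the right, C2 and O1 have left as carbon dioxide, and C5, O3 and N9 make up the isocyanate on the arene.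

What would you expect from this drawing? The forecaster reasoned that N9-O1 would be the weak bond of the ring. It reasoned that the aryl group could move only once N9 had started to lose O1. N9-O1 should therefore be well stretched at the transition state. The forecaster expected the stronger C2-O3 to lag behind N9-O1. The aryl shift should be only beginning at that point. The forecaster concluded that the advanced N9-O1 cleavage and the barely started aryl shift would place the transition state centrally. The forecaster reasoned that very stable products would make the step strongly exothermic, and it inferred a figure for the barrier from that.

Now to the calculation. What sort of point does it locate? The saddle point carries a single imaginary frequency of 413i cm-1, and the path has a single stage.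

How long is N9-O1? The optimised structures have N9-O1 at 1.41 Å at the reactant end of the path and then N9-O1 at 1.94 Å at the transition state. The forecast of 1.90 Å for N9-O1 is 0.04 Å shorter than the calculated value and counts as a hit.

And C2-O3? Here the same two structures show C2-O3 at 1.38 Å at the reactant end of the path and then C2-O3 at 2.13 Å at the transition state. The forecast of 1.62 Å for C2-O3 is 0.51 Å shorter than the calculated value.

What about the aryl carbon? You start from C7-C5 at 1.46 Å at the reactant end of the path and meet C7-C5 at 1.53 Å at the transition state. Its new partner stands at C7-N9 at 2.15 Å, and the path ends with C7-N9 at 1.39 Å at the product end of the path.

Which bonds carry the motion over the saddle point? Of the stretching of the four forming and breaking bonds in the imaginary mode, N9-O1 makes up 43%. Of the stretching of the four forming and breaking bonds in the imaginary mode, C2-O3 makes up 36%. On the aryl side, of the stretching of the four forming and breaking bonds in the imaginary mode, C7-N9 makes up 20%, and of the stretching of the four forming and breaking bonds in the imaginary mode, C7-C5 makes up 1%.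

To go beyond lengths you need one more convention: by bond order is meant the Wiberg bond order in the IAO basis, by charge the IAO charge, at B3LYP-D3(BJ)/def2-SVP. Look at the two bonds bound for double-bond status, where you find C5-O3 with a bond order of 1.50 at the transition state and O1-C2 with a bond order of 1.67.

Where does charge collect? Follow the ring oxygens. One shows -0.30 e on O3 at the reactant end of the path and then -0.47 e on O3 at the transition state. The other shows -0.21 e on O1 at the reactant end of the path and then -0.30 e on O1 at the transition state.

How far has each changing bond come? N9-O1 has covered 66% of the way to its product bond order, and C2-O3 has covered 80% of the way to its product bond order. The forecast that C2-O3 would lag behind N9-O1 does not hold. On the aryl side, C7-N9 has covered 15% of the way to its product bond order, and C7-C5 has covered 20% of the way to its product bond order. On average the four forming and breaking bonds stand at 45% of their change in bond order, and the structure has a synchronicity of 0.59 at the transition state. The blind forecast that the transition state would be central holds: this is a central transition state.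

That leaves the question of height. One convention comes before the energy: energies are given in electronic energy at ωB97M-V/def2-TZVP//B3LYP-D3(BJ)/def2-SVP in the gas phase, unless something else is named, and a barrier is counted from the minimum at the reactant end of the path. The calculation finds a barrier in electronic energy above the minimum at the reactant end of the path at ωB97M-V/def2-TZVP//B3LYP-D3(BJ)/def2-SVP in the gas phase that comes to 44.2 kcal/mol. The blind forecast of 30.0 kcal/mol for the barrier in electronic energy above the minimum at the reactant end of the path at ωB97M-V/def2-TZVP//B3LYP-D3(BJ)/def2-SVP in the gas phase lies 14.2 kcal/mol under the calculated value.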